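A: The forecaster saw the structures, the bonds that change, the level, the medium and what was asked. It saw none of the calculated numbers.

B: Then show me what it saw.

A: The step as drawn is `CC[C@@H]1C=C(c2nc(C)no2)C[N@@H+:7]([C@@:1](Oc2ccccc2)(OC(C)(C)C)[O-:11])C1.[nH:2]1[c:4](=[O:3])cccc1>>C1[N:7](C[C@H](CC)C=C1c1onc(n1)C)[C@:1]([OH:11])(OC(C)(C)C)Oc1ccccc1.c1ccc[n:2][c:4]1[OH:3]`. As drawn, the step is a proton relay through 2-pyridone which converts a zwitterionic tetrahedral adduct into the neutral form.

B: Which atoms matter in those drawings?

A: In the substrate, N7 carries H7 and a formal positive charge, and O11 carries a formal negative charge. Both atoms are bonded to C1, which also bears a phenoxy group and a tert-butoxy group. In the pyridone, N2 carries H2, and O3 is double-bonded to C4. Two bonds form, O11-H2 and H7-O3. Two bonds break, N7-H7 and N2-H2.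

B: What did the forecaster make of that?

A: The forecaster reasoned that an adduct with its two charges on nearby atoms would be poorly stabilised. It expected the loss of that charge separation to release a great deal of energy. It also expected the transition state to come early. The forecaster assumed that two contacts would preorganise the reactants, and that little reorganisation would be needed. It reasoned that the main cost would be moving the protons.

B: And the proton on N7?

A: The forecaster reasoned that three oxygens on C1 make N7 a weak base, so O3 should pull readily on H7. It expected H7 to stay closer to N7 than to O3 at the saddle point.

B: What stands behind the calculated values?

A: The neural network potential OrbMol v2 provided the coordinates and energies. Gas-phase free energy (298 K and 1 atm, low modes treated after Grimme) is meant, measured from the starting minimum, where nothing else is named; at the start of the path the molecules lie together as one complex.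

B: How high is the step, then?

A: This step has a barrier that comes to 2.9 kcal/mol. The blind guess of 3.0 kcal/mol for the barrier came out 0.1 kcal/mol too high. The path was followed from a single initial conformer.

B: Now the saddle point. Start with H2.

A: The Wiberg bond orders come from GFN2-xTB. The saddle point has a bond order of 0.52 for O11-H2 at the saddle point and a bond order of 0.34 for N2-H2. The same structure carries a bond order of 1.12 for C1-O11 and a bond order of 1.36 for O3-C4. In the reactants, the pyridone has an N2-H2 distance of 1.04 Å at the path's reactant end. The transition state shows N2-H2 measuring 1.36 Å in the transition structure and an O11-H2 distance of 1.14 Å in the transition state. In the products, the neutral adduct has O11-H2 measuring 0.99 Å at the product end.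

B: And H7, on the side of O3?

A: The saddle point has a bond order of 0.25 for H7-O3 at the saddle and a bond order of 0.64 for N7-H7. In the products, the hydroxy group on the ring has H7-O3 measuring 0.99 Å at the product end. The optimised transition state has an H7-O3 distance of 1.41 Å at the transition state. The guess of 1.40 Å for H7-O3 turned out 0.01 Å too short.

B: That leaves N7-H7.

A: In the reactants, the substrate has an N7-H7 length of 1.04 Å at the reactant end. The transition state has an N7-H7 separation of 1.13 Å in the transition state. The guess of 1.17 Å for N7-H7 ended up 0.04 Å too long. The potential was built to copy ωB97M-V with def2-TZVPD. To match DFT on similar steps, the energy of the saddle point was lowered by three tenths of a kcal/mol.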